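`N[C:8](O)=[O:4].C[CH:7](C)C`

The bonds to be made and broken, C7-C8, H7-O4 and C7-H7, are read straight off `N[C:8](O)=[O:4].C[CH:7](C)C>>C[C:7](C)(C)[C:8](N)(O)[OH:4]`. By its class are meant the steps of two public data sets, computed anew, that share its pattern of bonds formed, broken and changed in order between the same elements. Start with the two molecules, both neutral, with a formal charge on no atom. One is carbamic acid, a molecule with a single carbon, C8, which carries an amino group, a hydroxyl group and a double bond to O4. The other is isobutane, a plain hydrocarbon whose central carbon, C7, carries three methyl groups and one hydrogen, H7. The drawing shows two molecules going in and one coming out, with no catalyst and no other reagent beside them.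

Two bonds form in this step. C7-C8 forms between the central carbon of the hydrocarbon and the carbon of the acid, and H7-O4 forms between the hydrogen and the oxygen of the acid. One bond breaks: C7-H7 is lost from the hydrocarbon, and H7 passes from carbon to oxygen. In the acid, C8-O4 drops to a single bond. The amino group and the hydroxyl group stay on C8 throughout, and the three methyl groups stay on C7. At the saddle point the reacting atoms C7, C8, O4 and H7 form a ring of four atoms. What is new in the product is the carbon-carbon link and a second hydroxyl group: C8 now bears the amino group, two hydroxyl groups and C7, while C7 bears three methyl groups and C8. Both barriers are electronic energies in the gas phase, counted from the separated molecules, on geometries from B3LYP-D3(BJ)/def2-SVP. This step's barrier reads 86.1 kcal/mol at B3LYP/def2-SVP and 79.1 kcal/mol at B3LYP-D3(BJ)/def2-SVP, a move by -7.0 kcal/mol. For that change the class's median is -4.8 kcal/mol over 89 steps computed alike; eight of ten lie between -6.6 kcal/mol and -3.8 kcal/mol; this step lies under the lower end of that span. What to allow for on a next step of this class computed alike: 1.8 kcal/mol around the barrier at B3LYP/def2-SVP with the class's median added, as in eight of ten or more of these steps. For this step the sum is 81.3 kcal/mol and the barrier at B3LYP-D3(BJ)/def2-SVP 79.1 kcal/mol: 2.2 kcal/mol apart, outside the allowance; without the median added the miss is 7.0 kcal/mol; this step is one of the 89 steps counted.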